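`CC[C@@:5]1(CC#N)[CH2:9][C:2](=O)[O:6]1>>CC[C:5](CC#N)=[CH2:9].O=[C:2]=[O:6]`

`CC[C@@:5]1(C2CC2)[CH2:9][C:2](=O)[O:6]1>>CC[C:5](C1CC1)=[CH2:9].O=[C:2]=[O:6]`

As drawn, from left to right, either reaction is a loss of carbon dioxide from a beta-lactone ([2+2] cycloreversion to an alkene).

One group separates the two structures, and it stands on C5: a cyanomethyl group in the cyanomethyl member, a cyclopropyl group in the cyclopropyl member. The cyanomethyl group joins C5 through its methylene carbon, which carries the cyano group. The cyclopropyl group joins C5 through one carbon of a three-membered carbon ring. Everything else is shared. Each reactant has a four-membered lactone ring made of C5, C9, C2 and O6. C5 is a quaternary ring carbon that also carries an ethyl group, C9 is a ring methylene, C2 is the carbonyl carbon with its exocyclic oxygen, and O6 is the ring oxygen, bonded to C2 and C5. In both members two bonds break, C9-C2 and C5-O6. C5-C9 rises to a double bond, and O6-C2 rises to a double bond. The changed group sits directly on a reacting atom, C5, whose bond to O6 breaks. One product is carbon dioxide, made of C2, O6 and the carbonyl oxygen. The other is an alkene with C9 as its terminal methylene and with C5 carrying the ethyl group and the changed group.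

For either member a barrier is the height above the reactant at its lowest located minimum; gaps of 1.0 kcal/mol or less are left uncalled; electronic energy and the gas phase hold for every barrier here; no structure is optimised anew for either level: the geometries are those of B3LYP-D3(BJ)/def2-SVP.

The cyanomethyl member's barrier stands at 35.8 kcal/mol and the cyclopropyl member's at 31.4 kcal/mol at B3LYP-D3(BJ)/def2-SVP: the cyclopropyl member has the lower one, by 4.4 kcal/mol.

The barriers at B3LYP-D3(BJ)/def2-TZVP are 33.0 kcal/mol for the cyanomethyl member and 26.7 kcal/mol for the cyclopropyl member: the two lie 6.3 kcal/mol apart, and the cyclopropyl member has the lower barrier.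

From B3LYP-D3(BJ)/def2-SVP to B3LYP-D3(BJ)/def2-TZVP the cyanomethyl member's barrier moves by -2.8 kcal/mol and the cyclopropyl member's by -4.7 kcal/mol: the gap (the cyclopropyl member's barrier less the cyanomethyl member's) goes from -4.4 kcal/mol to -6.3 kcal/mol and so moves by 1.9 kcal/mol.

Among 196 counted pairs that 106 reactions of the class form, barriers move by 3.4 kcal/mol in the median, gaps by 0.5 kcal/mol, each taken without its sign; in eight of ten pairs the gap moves by 1.0 kcal/mol at most; the order that is called at B3LYP-D3(BJ)/def2-SVP, in 151 pairs, stands at B3LYP-D3(BJ)/def2-TZVP in 140, is turned round in none and is too close to call in 11; this pair is among those counted.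

Where a further pair of the class comes in, the estimate of the gap at B3LYP-D3(BJ)/def2-TZVP is the gap at B3LYP-D3(BJ)/def2-SVP, to within 1.0 kcal/mol in eight cases of ten; the barriers themselves move at least twice as far: 3.4 kcal/mol in the median against 0.5 kcal/mol; how true either level is lies outside these numbers.

The gap of this pair moves by 1.9 kcal/mol, which lies beyond the 1.0 kcal/mol of eight in ten; the cyclopropyl member has the lower barrier at B3LYP-D3(BJ)/def2-SVP and at B3LYP-D3(BJ)/def2-TZVP alike: the order holds.

How often such an estimate holds was counted on some computed cases of the class; for further cases it may hold less often.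

With the geometries unchanged, a better level, ωB97M-V/def2-TZVP, gives barriers of 40.8 kcal/mol for the cyanomethyl member and 35.6 kcal/mol for the cyclopropyl member.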